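Look with me at the reaction as drawn, and at the groups on and next to its reacting atoms: `CO[C@@H:9]1[C:4](=O)[CH:2]=[C:7]1c1ccc(Cl)cc1>>CO/[CH:9]=[C:7](/c1ccc(Cl)cc1)[CH:2]=[C:4]=O`. As drawn, from left to right, this step is an electrocyclic ring opening of a cyclobutenone to a vinylketene. What do you find in the reactant? You find a four-membered ring with a ketone and one ring double bond. C9 bears a methoxy group and one hydrogen, and it is a stereocentre. C4 is the carbonyl carbon, C2 bears one hydrogen, and C7 bears a para-chlorophenyl group. C4 and C7 are the two ring neighbours of C9, and C2 stands between C4 and C7. Which bond breaks? C4-C9 breaks, the bond between the carbonyl carbon and the methoxy-bearing carbon. What becomes of the bonds next to it? C7-C9 rises to a double bond, C2-C7 drops to a single bond, and C4-C2 rises to a double bond. You now have an open chain in which C4 is the ketene carbon, double-bonded to both C2 and its oxygen. C9 is an alkene carbon in this chain, and the stereocentre is gone. The product is drawn with the methoxy group cis to C2 across C7-C9. A barrier is counted from the reactant at its lowest located minimum; the barriers told here are electronic energies, all at B3LYP-D3(BJ)/def2-SVP; no structure was relaxed in a solvent model: each such model acts on the gas-phase geometries as they are. The barrier of this step is 33.2 kcal/mol in the gas phase, 33.9 kcal/mol in a conductor-like polarizable continuum model of toluene, and the shift is +0.7 kcal/mol. With 919 steps of this class counted, the same change of medium shifts the barrier by +0.8 kcal/mol in the median, and by +0.3 kcal/mol to +1.1 kcal/mol in eight of ten; this step is one of the counted; it lies within that span. As for a further step of this class, add 0.8 kcal/mol to its barrier in the gas phase to estimate the one in the conductor-like model of toluene; the margin on that is 0.5 kcal/mol (so far does the span reach from its median); the margin is on the shift alone, not on how true the continuum model is; at 0.5 kcal/mol the margin is over half of the median's 0.8 kcal/mol: the rule says which way the barrier shifts rather than how far. Carried out on this step, the rule gives 33.2 kcal/mol plus 0.8 kcal/mol, that is 34.0 kcal/mol; in the conductor-like model of toluene the calculation finds 33.9 kcal/mol, so that 0.1 kcal/mol lies between the two, inside the margin; with nothing added the gap would be 0.7 kcal/mol.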